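The isopropyl member is drawn as `CC(C)[C:1](C)=[C:5]=O.CC(C)[CH:9]=[O:6]>>CC(C)[C@:1]1(C)[C:5](=O)[O:6][C@@H:9]1C(C)C`, the methoxymethyl member as `CC(C)[C:1](C)=[C:5]=O.COC[CH:9]=[O:6]>>COC[C@@H:9]1[C@:1](C)(C(C)C)[C:5](=O)[O:6]1`. The pair shown is made of two reactions of a single class: from left to right as drawn, a [2+2] cycloaddition of a ketene with a carbonyl compound to a beta-lactone each time.

The single change between the two structures is the group on C9: an isopropyl group in the isopropyl member, a methoxymethyl group in the methoxymethyl member. On the left-hand side of each reaction stand two separate molecules. One is the same ketene in both members, with C1 carrying a methyl and an isopropyl group and joined by a double bond to C5, which has a double bond to its oxygen. The other is an aldehyde, with C9 carrying a hydrogen and the changed group and joined by a double bond to O6. On the right-hand side stands one molecule, a beta-lactone with a four-membered ring. The ring runs from C1 through C5, O6 and C9 back to C1. Two bonds form in both members: C1-C9 and C5-O6. C1-C5 drops to a single bond, and C9-O6 drops to a single bond. In the isopropyl group, the carbon attached to C9 bears two methyl groups; in the methoxymethyl group, it is a methylene carbon bearing a methoxy oxygen. On both sides of each reaction, the changed group sits directly on C9, an atom whose bonds change.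

Structures are not part of the comparison: reactants and products are those optimised at B3LYP-D3(BJ)/def2-SVP for both levels; only the level changes; the reaction energies stay electronic and in the gas phase; a difference of 1.0 kcal/mol or less is too close to call; above that, the lower reaction energy is the more negative or less positive one; either member's reaction energy is a difference between the separate, relaxed molecules of the two sides: right-hand side less left-hand side. The reaction energies at B3LYP-D3(BJ)/def2-SVP are -31.8 kcal/mol (the isopropyl member) and -36.8 kcal/mol (the methoxymethyl member); the two differ by 5.0 kcal/mol, with the methoxymethyl member the lower. At ωB97M-V/def2-TZVP the isopropyl member shows a reaction energy of -33.1 kcal/mol, the methoxymethyl member one of -37.2 kcal/mol: the methoxymethyl member is lower in reaction energy by 4.1 kcal/mol. Subtracting the isopropyl member's reaction energy from the methoxymethyl member's gives the energy of a formal exchange: the methoxymethyl member's reaction forwards, the isopropyl member's backwards. As the level changes, the isopropyl member's reaction energy shifts by -1.3 kcal/mol, the methoxymethyl member's by -0.4 kcal/mol; with its sign, the difference is -5.0 kcal/mol before and -4.1 kcal/mol after the change, 0.9 kcal/mol apart. For 461 pairs from 357 reactions of the class, by size, reaction energies shift by 0.8 kcal/mol in the median and differences change by 0.4 kcal/mol; eight in ten differences change by no more than 0.9 kcal/mol; a lower member can be named at B3LYP-D3(BJ)/def2-SVP in 393 pairs: at ωB97M-V/def2-TZVP the same member is lower in 382, the other in none, and the call is too close in 11; this pair was itself counted. If a further pair from the class is to be judged, the difference at B3LYP-D3(BJ)/def2-SVP is kept as the estimate at ωB97M-V/def2-TZVP, with 0.9 kcal/mol either way covering eight cases out of ten; in 382 of the 393 ranked pairs the lower member stays the same; one reaction energy alone shifts by 0.8 kcal/mol in the median, at least double the 0.4 kcal/mol of a difference; the accuracy of either level is not what these counts test. In this pair the difference changes by 0.9 kcal/mol, within the rule's 0.9 kcal/mol; and the methoxymethyl member keeps the lower reaction energy from B3LYP-D3(BJ)/def2-SVP to ωB97M-V/def2-TZVP.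

How often such an estimate holds was counted on some computed cases of the class; for further cases it may hold less often.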